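How far does the barrier of this step depend on the calculation behind it, and what should I allow for on a next step of the same kind?

Start with the groups at the reacting atoms in `CCO[C:4]1=[CH:9][C:7](C)(C)[S:5][CH:2]=[CH:1]1>>CCO/[C:4]([CH:9]=[C:7](C)C)=[CH:1]/[CH:2]=[S:5]`: C7 carries two methyl groups, C4 carries an ethoxy group, and S5 carries no group of its own. The step drawn here, read from left to right, is a six-electron ring opening of a 2H-thiopyran, in which the bond from sulfur to the saturated ring carbon breaks, to an open-chain thiocarbonyl compound with a cis middle double bond.

In the reactant, the six ring atoms run S5, C2, C1, C4, C9, C7 and back to S5. C1, C2 and C9 each carry one hydrogen. C1-C2 and C9-C4 are the two ring double bonds, joined through the single bond C4-C1. S5-C7 breaks, and S5 is then bonded to C2 alone. In the open-chain product, S5-C2 rises to a double bond, giving a thiocarbonyl end at C2 that bears one hydrogen. C7-C9 rises to a double bond, which places the two methyl groups on an alkene end. C4-C1 rises to a double bond, which puts C4, with its ethoxy group, in the middle of the chain. C1-C2 and C9-C4 each drop to a single bond.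

Both barriers are electronic energies in the gas phase, counted from the reactant at its lowest located minimum, on geometries from B3LYP-D3(BJ)/def2-SVP. The barrier of this step: 19.8 kcal/mol at B3LYP-D3(BJ)/def2-SVP; 28.4 kcal/mol at ωB97M-V/def2-TZVP; the move, +8.6 kcal/mol. The moves of 290 steps computed alike in its class have the median +8.0 kcal/mol; eight of ten of those steps lie between +7.2 kcal/mol and +8.5 kcal/mol: this step lies over the upper end of that span. For a next step computed alike, put the ωB97M-V/def2-TZVP barrier at the B3LYP-D3(BJ)/def2-SVP barrier plus the class's median, allowance 0.8 kcal/mol: eight of ten or more of the steps counted came within the allowance. By themselves this step's two barriers differ by 8.6 kcal/mol; the median puts the sum at 27.8 kcal/mol, a distance of 0.6 kcal/mol: within the allowance; that allowance is the span's longer side from the median: a step can lie beyond the end nearer the median and within the allowance. This step is one of the 290 steps counted.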